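Groups at the reacting atoms, read off the drawing: `CC(C)O[C@@H:9]([CH2:5][CH:1]=[CH2:2])[CH:3]=[CH2:8]>>CC(C)O/[CH:9]=[CH:3]/[CH2:8][CH2:2][CH:1]=[CH2:5]`. As drawn, from left to right, this step is a Cope rearrangement. In the reactant, C9 is a stereocentre and carries the isopropoxy oxygen, one hydrogen, the vinyl carbon C3 and the allyl methylene C5. The chain of six carbons runs C2, C1, C5, C9, C3, C8, with a double bond at each end, and C2 and C8 are bare methylene ends. The new bond C2-C8 forms between those two ends, and C5-C9 breaks. C1-C5 rises to a double bond, and so does C9-C3. C2-C1 drops to a single bond, and so does C3-C8. In the calculation, the six reacting atoms make a ring at the saddle point, and that ring is a boat. In the product, C2 and C8 are joined methylene groups, C5 is the methylene end of a new terminal alkene, and C9, now with no stereocentre, bears the isopropoxy oxygen on its new double bond to C3, with the oxygen and C8 drawn trans.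

B3LYP-D3(BJ)/def2-SVP, gas phase, for energies, geometries and harmonic frequencies alike; in this class one molecule passes through the saddle point, and both barriers count from the reactant at its lowest located minimum. To the electronic barrier is added the change in zero-point energy, the energy that a molecule's vibrations keep even at absolute zero. -1.2 kcal/mol: that is the correction of this step, whose barrier is 38.3 kcal/mol in electronic energy and 37.1 kcal/mol with zero-point energy. Among 506 steps of this class the correction runs from -1.5 kcal/mol to -0.5 kcal/mol in four cases of five, with -1.1 kcal/mol as its median; the step told here lies inside that range. The rule to carry over: electronic barrier less 1.1 kcal/mol gives the barrier with zero-point energy, within 0.6 kcal/mol for at least four in five counted steps. Checked on this step itself: 37.2 kcal/mol from the rule, 37.1 kcal/mol from the calculation, a distance of 0.1 kcal/mol, inside the margin. With the geometries unchanged, a better level, ωB97M-V/def2-TZVP, gives this step an electronic barrier of 47.1 kcal/mol.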